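The forecaster's first thought was that the azide and the alkyne should join in a single thermal event. It pictured the azide group as the three-atom component and the alkyne as its two-atom counterpart. The structures as drawn set the task. Partner A is `N#CC[N:5]=[N+:8]=[N-:2]`, which bears N2, N5 and N8, and partner B is `[CH:9]#[C:7]c1ccccn1`, which bears C7 and C9. In the product `N#CC[n:5]1[cH:9][c:7](-c2ccccn2)[n:2][n:8]1` a five-membered triazole ring has appeared. The substituted azide nitrogen N5, the one that carries the cyanomethyl group, ends up joined to the terminal alkyne carbon C9. The outer azide nitrogen N2 ends up joined to C7, the carbon that carries the pyridyl ring. N5-C9 forms and N2-C7 forms, and the middle nitrogen N8 stays between N5 and N2 in the new ring.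

On the height of the barrier, the forecaster reasoned that both partners would be short of electron density. It thought that the cyanomethyl group would pull density out of the azide and that the pyridyl ring would do the same to the alkyne. The forecaster concluded that such a pair should have no strong push-pull match, so the barrier should stay in the usual range for uncatalysed additions of this kind. It expected the loss of residual freedom of motion on leaving the complex to add to the free energy.

On the geometry, the forecaster mistook N2 for the more nucleophilic end, which in an azide is the substituted nitrogen, here N5, and it judged that C7 would profit from the conjugation with the pyridyl ring. It therefore expected N2-C7 to be the tighter of the two contacts at the saddle point, and it expected N5-C9 to be the wider one. The forecaster argued that both distances would still be well above ring bond lengths yet inside van der Waals contact. It pictured the azide and alkyne frameworks as only partly bent, and from that it guessed a transition state midway between the two ends, a central one.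

Now to the calculation, beginning with the geometry. As to the course of the reaction, the path runs in one stage, and along the path N5-C9 and N2-C7 change together. The optimised saddle point has an N5-C9 distance of 2.16 Å at the transition state. For this contact, the forecast of 2.28 Å for N5-C9 came out 0.12 Å too long, which counts as a hit. On the pyridyl side of the alkyne, the same structure shows an N2-C7 distance of 2.26 Å. The forecast of 2.20 Å for N2-C7 came out 0.06 Å too short, which counts as a hit. The guess that N2-C7 would be the tighter contact does not hold, however: N5-C9 is the shorter of the two. For scale, the finished ring has an N5-C9 distance of 1.36 Å at the product end of the path and an N2-C7 distance of 1.37 Å.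

The next question is how high the saddle point lies. A word on conventions comes before any energy: the level is ωB97M-V/def2-TZVP//B3LYP-D3(BJ)/def2-SVP in the gas phase and the energies are given in free energy (harmonic, 1 M), unless something else is named; a barrier is counted from the complex of the two partners. The size of the climb depends on the functional used for the energy: on the geometries optimised at B3LYP-D3(BJ)/def2-SVP, the saddle point's and those of the minima on both sides, the barrier in free energy (harmonic, 1 M) above the complex of the two partners in the gas phase comes to 21.3 kcal/mol at B3LYP-D3(BJ)/def2-SVP, 24.1 kcal/mol at M06-2X/6-31G(d), 27.0 kcal/mol at M06-2X/def2-TZVP, 20.8 kcal/mol at PBE0-D3(BJ)/def2-SVP and 24.9 kcal/mol at ωB97M-V/def2-TZVP. The value to carry forward from this set is a 24.9 kcal/mol barrier in free energy (harmonic, 1 M) above the complex of the two partners at ωB97M-V/def2-TZVP//B3LYP-D3(BJ)/def2-SVP in the gas phase. On that number, the blind forecast of 27.0 kcal/mol for the barrier in free energy (harmonic, 1 M) above the complex of the two partners at ωB97M-V/def2-TZVP//B3LYP-D3(BJ)/def2-SVP in the gas phase came out 2.1 kcal/mol too high. Beyond the saddle point, the ring closure comes with a -66.4 kcal/mol reaction energy in free energy (harmonic, 1 M) between the minima at the two ends of the path at ωB97M-V/def2-TZVP//B3LYP-D3(BJ)/def2-SVP in the gas phase.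

What remains is how much bonding has been made at the top of the climb. For the quantities used here, the charges are IAO charges and the bond orders are of Wiberg's kind, in the IAO basis, at B3LYP-D3(BJ)/def2-SVP. Bond by bond, N5-C9 stands at 22% of its change in bond order at the transition state, and N2-C7 stands at 20% of its change in bond order. Two of the bonds that give up multiple-bond character can be checked at the same point: the analysis has N8-N2 with a bond order of 2.17 and C9-C7 with a bond order of 2.51. For the two new bonds as a pair, on average the two forming bonds stand at 21% of their change in bond order. Regarding where the saddle point sits along the path, the blind forecast that the transition state would be central does not hold: the transition state is early.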